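In `C[N+:4](C)([CH2:2][CH3:1])[CH-:6][c:5]1ccc(Br)cc1>>[CH2:1]=[CH2:2].C[N:4](C)[CH2:6][c:5]1ccc(Br)cc1`, the nitrogen N4 carries two methyl groups, an ethyl group and the ylide carbon C6, and C6 in turn holds one hydrogen and the aryl carbon C5. As drawn, from left to right, this step is an alpha',beta elimination of a free ammonium ylide over five centres, the ylide carbon taking the beta hydrogen, giving an alkene and a tertiary amine.

The left side is one molecule, `[CH3:1][CH2:2][N+:4](C)(C)[CH-:6][c:5]1ccc(Br)cc1`, with a formal positive charge on N4 and a formal negative charge on C6. In its ethyl group, C2 is the methylene carbon bound to N4, and C1 is the methyl end, which holds H1 and two other hydrogens. C5 belongs to a benzene ring whose bromine stands para to it. The right side is two neutral molecules. One is ethene, `[CH2:1]=[CH2:2]`, made of C1 and C2 with their hydrogens. The other is the tertiary amine `C[N:4](C)[CH2:6][c:5]1ccc(Br)cc1`, in which N4 bears the two methyl groups and the benzyl carbon C6. One bond is new on the product side: H1-C6, which gives C6 two hydrogens. Two bonds are gone: H1-C1, as H1 passes from C1 to C6, and C2-N4, which severs the ethyl carbons from the nitrogen. C1-C2 rises to a double bond.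

By reaction energy is meant the difference between the separate, relaxed molecules of the two sides; the energies are electronic, in the gas phase; both levels are run on one set of geometries, from B3LYP-D3(BJ)/def2-SVP. At B3LYP-D3(BJ)/def2-SVP this step's reaction energy is -25.9 kcal/mol; at B3LYP-D3(BJ)/def2-TZVP it is -28.6 kcal/mol, a shift of -2.7 kcal/mol. For this class (35 counted steps), the same change of level shifts the reaction energy by -2.2 kcal/mol in the median, by -3.3 kcal/mol to -1.0 kcal/mol in eight of ten; this step is among those counted and lies inside that span. With a further step of this class in hand, take 2.2 kcal/mol off its reaction energy at B3LYP-D3(BJ)/def2-SVP to estimate the one at B3LYP-D3(BJ)/def2-TZVP, with a margin of 1.2 kcal/mol, as far as that span reaches from the median; the margin is on the shift between the two levels alone, not on how accurate either level is; the margin, 1.2 kcal/mol, is more than half of the median's 2.2 kcal/mol: the rule tells which way the reaction energy shifts rather than by how much. Applied to this step, the rule turns -25.9 kcal/mol into -28.1 kcal/mol (less 2.2 kcal/mol); the calculation at B3LYP-D3(BJ)/def2-TZVP has -28.6 kcal/mol; the two values lie 0.5 kcal/mol apart, inside the margin; without the median shift the two values lie 2.7 kcal/mol apart.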